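`C=C/[CH:1]=[N+:5](/C)[O-:2].FC(F)(F)[N:9]=[CH2:6]`

C1 carries one hydrogen and a vinyl group and is double-bonded to N5. N5 bears a methyl group, a formal positive charge and O2, which holds the formal negative charge. In the other partner, N9 carries the trifluoromethyl group and is double-bonded to C6, a methylene end. The reaction as drawn is `C=C/[CH:1]=[N+:5](/C)[O-:2].FC(F)(F)[N:9]=[CH2:6]>>C=C[C@H:1]1[N:5](C)[O:2][CH2:6][N:9]1C(F)(F)F`. As drawn, from left to right, this step is a 1,3-dipolar cycloaddition of a nitrone to an imine. C1-N9 forms and O2-C6 forms, so a five-membered ring closes. C1-N5 drops to a single bond, and N9-C6 drops to a single bond. The saddle point in question is the endo one.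

How high is the barrier of this step? Does its value stay the same from one kind of energy to the next, and from which starting point is it counted? What follows is electronic energy at ωB97M-V/def2-TZVP on geometries from B3LYP-D3(BJ)/def2-SVP in the gas phase wherever nothing else is named, with each barrier counted from the separated molecules. For this saddle point the calculation arrives at a 4.8 kcal/mol barrier in electronic energy above the separated molecules at ωB97M-V/def2-TZVP//B3LYP-D3(BJ)/def2-SVP in the gas phase. Vibrational corrections enter next. Zero-point motion brings a 6.4 kcal/mol barrier in electronic energy with zero-point energy above the separated molecules at ωB97M-V/def2-TZVP//B3LYP-D3(BJ)/def2-SVP in the gas phase. The corresponding thermal count comes to a 5.7 kcal/mol barrier in enthalpy above the separated molecules at ωB97M-V/def2-TZVP//B3LYP-D3(BJ)/def2-SVP in the gas phase. The free-energy series then begins with a 19.2 kcal/mol barrier in free energy (harmonic, 1 atm) above the separated molecules at ωB97M-V/def2-TZVP//B3LYP-D3(BJ)/def2-SVP in the gas phase.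

The treatment of low modes after Grimme places the entropy of each vibration between that of a harmonic oscillator and that of a free rotor, closer to the rotor the softer the vibration, and keeps zero-point energy and enthalpy harmonic. Applied to this saddle point, it yields a 20.0 kcal/mol barrier in free energy (low modes after Grimme, 1 atm) above the separated molecules at ωB97M-V/def2-TZVP//B3LYP-D3(BJ)/def2-SVP in the gas phase. The remaining choice is the standard state. With the other standard state, the harmonic treatment yields a 17.3 kcal/mol barrier in free energy (harmonic, 1 M) above the separated molecules at ωB97M-V/def2-TZVP//B3LYP-D3(BJ)/def2-SVP in the gas phase. The treatment of low modes then yields an 18.1 kcal/mol barrier in free energy (low modes after Grimme, 1 M) above the separated molecules at ωB97M-V/def2-TZVP//B3LYP-D3(BJ)/def2-SVP in the gas phase.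

All of these values start from the two partners at infinite separation. The partners also form a complex, a minimum at the reactant end of the path, and the count can start there instead. From this second zero, the saddle point carries a 13.4 kcal/mol barrier in electronic energy above the complex of the two partners at ωB97M-V/def2-TZVP//B3LYP-D3(BJ)/def2-SVP in the gas phase. The free-energy counterpart under the second standard state is a 15.4 kcal/mol barrier in free energy (harmonic, 1 M) above the complex of the two partners at ωB97M-V/def2-TZVP//B3LYP-D3(BJ)/def2-SVP in the gas phase.

How far apart do the two zeros lie? Counted from the complex of the two partners the barrier in electronic energy at B3LYP-D3(BJ)/def2-SVP in the gas phase is 11.5 kcal/mol higher than counted from the separated molecules. Keep basis-set superposition in mind: with a double-zeta basis, partners that sit close use each other's basis functions, so the complex and the saddle point both come out a few kcal/mol too low relative to the separated molecules.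

Where does the step lead? The step has a -16.7 kcal/mol reaction energy in electronic energy between the minima at the two ends of the path at ωB97M-V/def2-TZVP//B3LYP-D3(BJ)/def2-SVP in the gas phase. The path also shows a -9.2 kcal/mol reaction energy in electronic energy between the minima at the two ends of the path at B3LYP-D3(BJ)/def2-SVP in the gas phase.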